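In `C[N+:3](=[CH2:8])[N-:2]C(=O)C(F)(F)F`, N2 bears the formal negative charge and carries the trifluoroacetyl group, N3 bears the formal positive charge and carries a methyl group, and C8 is a methylene end doubly bonded to N3. In the alkyne `FC(F)[C:5]#[CH:4]`, C4 is the terminal carbon with its one hydrogen, and C5 carries the difluoromethyl group. The drawn product is `C[N:3]1[CH2:8][CH:4]=[C:5](C(F)F)[N:2]1C(=O)C(F)(F)F`. As drawn, from left to right, this step is a 1,3-dipolar cycloaddition of an azomethine imine to an alkyne. Two bonds form, C8-C4 and N2-C5, and the product contains a five-membered ring with both nitrogens in it. C8-N3 drops to a single bond. C4-C5 is triple in the alkyne and double in the product.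

How high is the saddle point between these two ends? And what number does the word barrier stand for, once the kind of energy changes? For the values that come next, unless something else is named, an energy here is an electronic energy at ωB97M-V/def2-TZVP on geometries from B3LYP-D3(BJ)/def2-SVP in the gas phase and a barrier is counted from the separated molecules. The calculation finds a 12.5 kcal/mol barrier in electronic energy above the separated molecules at ωB97M-V/def2-TZVP//B3LYP-D3(BJ)/def2-SVP in the gas phase.

Zero-point energy is the vibrational energy that a molecule keeps even in its lowest vibrational state. With this term included, the saddle point lies at a 13.1 kcal/mol barrier in electronic energy with zero-point energy above the separated molecules at ωB97M-V/def2-TZVP//B3LYP-D3(BJ)/def2-SVP in the gas phase. The barrier, counted from the separated molecules, moves by 0.6 kcal/mol when electronic energy with zero-point energy takes the place of electronic energy at B3LYP-D3(BJ)/def2-SVP in the gas phase: the two values count as about the same. Enthalpy is the next kind of energy, and it brings a 12.9 kcal/mol barrier in enthalpy above the separated molecules at ωB97M-V/def2-TZVP//B3LYP-D3(BJ)/def2-SVP in the gas phase. The barrier, counted from the separated molecules, moves by 0.4 kcal/mol when enthalpy takes the place of electronic energy at B3LYP-D3(BJ)/def2-SVP in the gas phase: the two values count as about the same.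

Free energy comes next, and the harmonic treatment gives a 26.4 kcal/mol barrier in free energy (harmonic, 1 atm) above the separated molecules at ωB97M-V/def2-TZVP//B3LYP-D3(BJ)/def2-SVP in the gas phase. Beside that value stands a shift of its own: the barrier, counted from the separated molecules, rises by 13.9 kcal/mol when free energy (harmonic, 1 atm) takes the place of electronic energy at B3LYP-D3(BJ)/def2-SVP in the gas phase. Two choices remain inside free energy, the treatment of low modes and the standard state. With the low modes handled after Grimme, the saddle point comes out at a 27.0 kcal/mol barrier in free energy (low modes after Grimme, 1 atm) above the separated molecules at ωB97M-V/def2-TZVP//B3LYP-D3(BJ)/def2-SVP in the gas phase. The harmonic treatment in the molar standard state places it at a 24.5 kcal/mol barrier in free energy (harmonic, 1 M) above the separated molecules at ωB97M-V/def2-TZVP//B3LYP-D3(BJ)/def2-SVP in the gas phase. The Grimme treatment in that same standard state places it at a 25.1 kcal/mol barrier in free energy (low modes after Grimme, 1 M) above the separated molecules at ωB97M-V/def2-TZVP//B3LYP-D3(BJ)/def2-SVP in the gas phase.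

Where does the step lead? The step shows a -65.7 kcal/mol reaction energy in electronic energy between the minima at the two ends of the path at B3LYP-D3(BJ)/def2-SVP in the gas phase. The same path carries a -67.1 kcal/mol reaction energy in electronic energy between the minima at the two ends of the path at ωB97M-V/def2-TZVP//B3LYP-D3(BJ)/def2-SVP in the gas phase.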